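Take a look at `O[NH:12][CH3:9].C[C:13](O)=[O:5]>>C[C:13](O)([O:5][CH3:9])[NH:12]O`, which I will call the first reaction, and at `O[C:6](O)=[O:4].[CH3:11][CH:10]=[O:3]>>O[C:6]1(O)[O:4][CH2:11][CH2:10][O:3]1`, the second reaction. You will read both drawings the same way today: the atoms on the left, the atoms on the right, and then a careful count of what has moved between them. Every numbered atom belongs to its own drawing, so keep each number with its reaction.

What goes into the first reaction? Acetic acid meets a hydroxylamine that carries a methyl group on its nitrogen. Start with the hydroxylamine. Its nitrogen, N12, holds three things: a hydroxyl group, one hydrogen and the methyl carbon C9. Now the acid. Its carbon C13 carries a methyl group, a hydroxyl group and the doubly bound oxygen O5.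

Go to the right of the arrow and find each of those atoms again. C9 now sits on O5, so C9-O5 forms and C9-N12 breaks. The nitrogen has a new partner: N12-C13 forms. C13-O5 drops to a single bond. You have counted two bonds formed, one broken and one double bond turned into a single bond. Trace the oxygen: O5 began on C13 alone and ends between C13 and C9. Trace the nitrogen as well: N12 began between C9 and its hydroxyl oxygen and ends between C13 and that same oxygen. At the end C13 holds four different groups by single bonds: a methyl group, a hydroxyl group, the methoxy group built from O5 and C9, and the hydroxyamino group built on N12. The hydroxyl group on C13 and the one on N12 are untouched in the drawing. At the transition state the reacting atoms N12, C13, O5 and C9 form a ring of four atoms.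

The level is ωB97M-V/def2-TZVP on geometries from B3LYP-D3(BJ)/def2-SVP in the gas phase throughout; each barrier is counted from the separated molecules. Zero-point and thermal terms come from a frequency calculation at B3LYP-D3(BJ)/def2-SVP, at 298.15 K. For the first reaction, in kcal/mol: 71.0 in electronic energy, 71.4 with zero-point energy, 70.4 as an enthalpy, 84.3 as a free energy (harmonic, 1 atm), 82.3 as a free energy (low modes after Grimme, 1 M).

And the second reaction? Carbonic acid meets acetaldehyde. In carbonic acid the carbon C6 carries two hydroxyl groups and the doubly bound oxygen O4. In acetaldehyde the methyl carbon is C11, with H11 among its hydrogens, and the carbonyl carbon C10 holds the doubly bound oxygen O3.

Now read the right side. C10-H11 forms, C11-O4 forms and C6-O3 forms, while C11-H11 breaks. C6-O4 drops to a single bond, and C10-O3 drops to a single bond. Trace the oxygens again: O4 began on C6 alone and ends between C6 and C11, and O3 began on C10 alone and ends between C10 and C6. That closes a ring of five atoms in the drawn product, running C6, O4, C11, C10, O3 and back to C6. H11 has gone from C11 to C10, which leaves those two carbons as a bridge with two hydrogens on each. C6 still carries both of its hydroxyl groups, now beside the two ring oxygens. At the transition state the reacting atoms C10, H11, C11, O4, C6 and O3 form a ring of six atoms.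

For the second reaction, in kcal/mol: 75.0 in electronic energy, 74.0 with zero-point energy, 73.3 as an enthalpy, 85.4 as a free energy (harmonic, 1 atm), 83.8 as a free energy (low modes after Grimme, 1 M).

At 298.15 K a move of the standard state from 1 atm to 1 M takes 1.9 kcal/mol (RT ln 24.46) off both free-energy barriers: two molecules become one saddle point in each reaction. Apart from the standard state, the last step moves the first reaction's barrier by about -0.1 and the second's by about +0.4 kcal/mol: the low modes' treatment after Grimme.

Go back to the two drawings now. In both of them every carbon-oxygen double bond on the left has become a single bond on the right. In each product one carbon carries several oxygens: two in the first product, four in the second. Each product also has two hydroxyl groups, one on carbon and one on nitrogen in the first, both on the same carbon in the second. The first reaction ends in an open chain and the second reaction in a ring. The first reaction brings in nitrogen, while the second reaction holds carbon, oxygen and hydrogen alone. In the first reaction two bonds form, in the second reaction three. Keep all of these differences in view.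

Look at where the bonds to hydrogen sit in the two drawings: in the second reaction a hydrogen is among the atoms whose bonds form or break, in the first reaction none is; both start from two molecules and end as one; the two are paired because their electronic barriers lie within 5.0 kcal/mol, their heavy atoms within three, they share no molecule and are not of one class. In electronic energy the second reaction's barrier is the higher by 4.0 kcal/mol, in free energy (low modes after Grimme, 1 M) by 1.5 kcal/mol: the gap has shrunk by 2.5 kcal/mol. Step by step, the first reaction's barrier less the second's changes by +1.4 with zero-point energy, by -0.3 on the way to enthalpy, by +1.8 on the way to free energy and by -0.4 kcal/mol in the last step; a plus raises the first reaction's barrier against the second's. The largest of the four parts is that of the step to free energy; among pairs of this kind (a hydrogen at the changing bonds in one reaction alone; both from two molecules to one) chosen as this one is, computed alike, in which one step leads at all, it is that step in 42 of every 100. From enthalpy to free energy (harmonic, 1 atm) the first reaction's barrier shifts by +13.9 and the second reaction's by +12.1 kcal/mol; 1.8 kcal/mol lies between the two steps, and the higher one is the first reaction's. Of the first reaction's step of +13.9 kcal/mol from enthalpy to free energy (harmonic, 1 atm), translation gives +10.7, rotation +5.5, the vibrations -2.3 kcal/mol. Of the second reaction's step of +12.1 kcal/mol from enthalpy to free energy (harmonic, 1 atm), translation gives +10.7, rotation +4.9, the vibrations -3.5 kcal/mol. The gap between the two steps comes from the vibrations, 1.2 kcal/mol, and, the same way, from the motion of whole molecules (translation and rotation), 0.6 kcal/mol; the larger of the two differences comes from the vibrations in 17 of 100 pairs of this kind in which this step leads. As in 67 of 100 pairs of this kind, the reaction with a hydrogen among the atoms whose bonds form or break has the lower zero-point step; this share is counted over all pairs of the kind, and asks only which zero-point step is the lower.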